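I start where the forecaster started. To the forecaster this was a three-membered ring closing while a hydrogen walks over to the former ketene. Let me check that against the drawing. The reactant is `C[C@@H](N)CC(O)=C=O`, with labels `C[C@@H:1](N)C[C:6](O)=[C:2]=O`. C1 carries a methyl group, an amino group and H1. One methylene group links C1 to C6. C6 carries the hydroxyl group and is doubly bonded to C2, the central carbon of the ketene. The product is `C[C@@:1]1(N)C[C@:6]1(O)[CH:2]=O`. C1-H1 breaks. C2-H1 forms. C1-C6 closes the ring. C6-C2 drops to a single bond. The ketene end becomes a formyl group. Good, the bookkeeping is settled.

Now the forecaster's reasoning, step by step. It reasoned that H1 should move with hydride character. The forecaster thought the central ketene carbon strongly electrophilic. It thought the amino group would steady C1 as C1 turned electron-poor. It reasoned that C6 would then reach toward C1 to close the ring. On the barrier, the forecaster argued that a hydrogen crossing a four-centre arrangement would have poor overlap. The forming carbon-carbon bond should suffer the same poor overlap, it reasoned. The forecaster thought the small ring would already cost something at the saddle point. Amino donation was expected to take some of that cost back. The change from ketene to aldehyde was expected to release energy. From all this the forecaster expected a large but not extreme barrier. On geometry, the forecaster pictured the hydrogen transfer roughly midway. The new bond to C2 should be somewhat stretched. The ring bond should still be long, the forecaster reasoned, since ring closure would trail the hydride motion. Overall it guessed a central transition state.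

Now the calculation. I take geometry before energy. The reacting atoms C1, H1, C2 and C6 form a ring of four atoms at the saddle point, and the optimised structure has a single imaginary frequency of 505i cm-1. I ask where H1 sits. On its new partner, I find C2-H1 measuring 1.22 Å at the transition state, to be set beside C2-H1 measuring 1.11 Å at the product end of the path. The blind forecast of 1.35 Å for C2-H1 at the transition state was 0.13 Å too long, which counts as a hit. The bond that H1 leaves comes next: the saddle point shows C1-H1 measuring 1.64 Å, against C1-H1 measuring 1.11 Å at the reactant end of the path. Then the ring bond. The computed structure has C1-C6 measuring 2.37 Å at the transition state, and the finished ring has C1-C6 measuring 1.57 Å at the product end of the path. For this distance, the blind forecast of 2.15 Å for C1-C6 at the transition state was 0.22 Å too short.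

How far along is each bond? I need a convention here: bond orders are Wiberg bond orders in the IAO basis and charges are IAO charges, at B3LYP-D3(BJ)/def2-SVP. For the hydrogen's two bonds, C1-H1 has made 74% of its change in bond order at the transition state, and C2-H1 has made 71% of its change in bond order. So the hydrogen transfer is further along than the roughly midway point the forecaster pictured. For the ring closure, C1-C6 has made 10% of its change in bond order. Side by side, the bond order of C2-H1 at the transition state, 0.64, is larger than that of C1-C6, 0.09. Averaging next: on average the three forming and breaking bonds stand at 52% of their change in bond order at the transition state. The same analysis yields a synchronicity of 0.60 at the transition state. As to where the saddle point lies along the path, the blind forecast that the transition state would be central holds: the saddle point is central.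

What moves in the imaginary mode? C1-H1 makes up 84% of the stretching of the three forming and breaking bonds in the imaginary mode, and C2-H1 makes up 15% of the stretching of the three forming and breaking bonds in the imaginary mode.

Only the energy is left. The convention: barriers are counted from the minimum at the reactant end of the path; unless something else is named they are given in electronic energy, in the gas phase, at ωB97M-V/def2-TZVP//B3LYP-D3(BJ)/def2-SVP. Across the whole step I get a reaction energy in electronic energy between the minima at the two ends of the path at ωB97M-V/def2-TZVP//B3LYP-D3(BJ)/def2-SVP in the gas phase that comes to -7.9 kcal/mol. The climb to the saddle point comes out as a 33.3 kcal/mol barrier in electronic energy above the minimum at the reactant end of the path at ωB97M-V/def2-TZVP//B3LYP-D3(BJ)/def2-SVP in the gas phase. The blind forecast of 49.0 kcal/mol for the barrier in electronic energy above the minimum at the reactant end of the path at ωB97M-V/def2-TZVP//B3LYP-D3(BJ)/def2-SVP in the gas phase was 15.7 kcal/mol too high.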